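Start with the groups that sit at the reacting atoms of this step, as drawn: `C#[C:7][C:9](=C)/[N:4]=[CH:6]/C>>C=[C:9]=[N+:4]=[C-:6]C.C#[CH:7]`. By its class are meant the steps of two public data sets, computed anew, that share its pattern of bonds formed, broken and changed in order between the same elements. What is the reactant? It is an open chain with no ring and no formal charge, and four of its carbon and nitrogen atoms take part: C6, N4, C9 and C7. What sits on C6? A methyl group, the hydrogen H6 and a double bond to N4, which makes C6 the carbon end of an imine unit. N4 carries no hydrogen; its two neighbours are C6 and C9. And C9? It bears three groups: N4 through a single bond, a methylene group through a double bond, and an ethynyl group through a single bond to C7. C7 is the inner carbon of that ethynyl group. It has a triple bond to the terminal carbon and carries no hydrogen in the reactant. Trace the chain from C6 to C7 and you pass through N4 and C9.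

Which bonds change? C6-H6 breaks. C9-C7 breaks. C7-H6 forms. C9-N4 rises to a double bond. The methyl group stays on C6 and the methylene group stays on C9.

What comes out? Two molecules. One is acetylene, where C7 now bears the former H6. The other is a cumulated chain: C9 now bears two double bonds, N4 bears a formal positive charge, and C6, with the methyl group as its one substituent, bears a formal negative charge.

Both barriers are electronic energies in the gas phase, counted from the minimum at the reactant end of the path, on geometries from B3LYP-D3(BJ)/def2-SVP. 75.8 kcal/mol at B3LYP/def2-SVP, 76.0 kcal/mol at B3LYP-D3(BJ)/def2-SVP: this step's barrier moves by +0.2 kcal/mol between the two. For that change the class's median is -0.2 kcal/mol over 48 steps computed alike; eight of ten lie between -0.7 kcal/mol and +0.2 kcal/mol; this step lies at the upper edge of that span. Between B3LYP/def2-SVP and B3LYP-D3(BJ)/def2-SVP the class's median move is small, -0.2 kcal/mol: on a next step of this class computed alike it is the allowance that counts: 0.5 kcal/mol around the barrier at B3LYP/def2-SVP with the median added, as in eight of ten or more of these steps. For this step the sum is 75.6 kcal/mol and the barrier at B3LYP-D3(BJ)/def2-SVP 76.0 kcal/mol: 0.4 kcal/mol apart, within the allowance; with nothing added the two barriers lie 0.2 kcal/mol apart; this step is one of the 48 steps counted.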